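`C=C[C:9](C(=O)OC)=[N+:7]=[N-:2].FC(F)(F)[C:1]#[CH:8]`

The labels C9, C1, N2 and C8 mark the ends of the two bonds that have to be made in `C=C[C:9](C(=O)OC)=[N+:7]=[N-:2].FC(F)(F)[C:1]#[CH:8]>>C=C[C@@:9]1(C(=O)OC)[N:7]=[N:2][CH:8]=[C:1]1C(F)(F)F`. The step drawn here, read from left to right, is a 1,3-dipolar cycloaddition of a diazo compound to an alkyne.

The diazo compound `C=C[C:9](=[N+:7]=[N-:2])C(=O)OC` has its reacting carbon at C9. That carbon holds a vinyl group and a methyl ester group, and a drawn double bond joins it to N7, which is joined by a further drawn double bond to the end nitrogen N2. As drawn, N7 bears a formal positive charge and N2 a formal negative charge. The alkyne `[CH:8]#[C:1]C(F)(F)F` has two carbons in its triple bond: C1 holds the trifluoromethyl group and C8 holds the one hydrogen. The labels fix the pairing: C9 meets C1, the carbon with the trifluoromethyl group, and N2 meets C8, the carbon with the hydrogen. C9-C1 forms and N2-C8 forms. No atom leaves either molecule, and no bond breaks outright: C9-N7 drops to a single bond, and C1-C8 drops from a triple to a double bond. N7-N2 is drawn as a double bond on both sides of the arrow. At the saddle point the reacting atoms form a ring of five atoms, and the ester carbonyl group there is s-trans to the reacting C9-N7 double bond.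

The product `C=C[C@@:9]1(C(=O)OC)[N:7]=[N:2][CH:8]=[C:1]1C(F)(F)F` is a ring of five atoms with two adjacent nitrogens and no formal charge. C9 now bears four different substituents, the vinyl group, the ester group, N7 and C1, with one configuration drawn; C1 keeps the trifluoromethyl group and C8 its hydrogen.

Counted from the separated molecules: electronic energies, gas phase, geometries from B3LYP-D3(BJ)/def2-SVP throughout. 20.0 kcal/mol at B3LYP/def2-SVP, 11.7 kcal/mol at B3LYP-D3(BJ)/def2-SVP: this step's barrier moves by -8.3 kcal/mol between the two. Of its class 226 steps are computed alike: for them that move has a median of -7.9 kcal/mol, and eight of ten lie between -9.7 kcal/mol and -6.2 kcal/mol: this step lies inside that span. For a next step of this class computed alike: add the class's median to the barrier at B3LYP/def2-SVP and allow for 1.8 kcal/mol: so near the sum came to the barrier at B3LYP-D3(BJ)/def2-SVP in eight of ten or more of these steps. Held against this step: the sum, 12.1 kcal/mol, lies 0.4 kcal/mol from the barrier at B3LYP-D3(BJ)/def2-SVP, 11.7 kcal/mol: inside the allowance.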